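`[Rh+2:6]<-1<-2<-3<-4(<-[n:2]5c6n(ncc6c(cc5-c5[cH:1][nH]nc5)C(=O)O)Cc5ccncc5)(<-[cH]5[cH]4[cH-]1[cH]2[cH]53)[O:5]C(=[O:3])C`

What stays the same on both sides of this step is the frame: N2 of the fused pyridine ring stays on Rh6, O5 stays on Rh6, and the carboxylic acid and the methylene arm with its far pyridine ring ride along untouched. Here is the step on our board: `[Rh+2:6]<-1<-2<-3<-4(<-[n:2]5c6n(ncc6c(cc5-c5[cH:1][nH]nc5)C(=O)O)Cc5ccncc5)(<-[cH]5[cH]4[cH-]1[cH]2[cH]53)[O:5]C(=[O:3])C>>[Rh+2:6]<-1<-2<-3<-4<-5(<-[O:5]=C(C)[OH:3])(<-[cH-]6[cH]4[cH]3[cH]1[cH]62)[c:1]1c(-c2[n:2]5c3n(Cc4ccncc4)ncc3c(C(O)=O)c2)cn[nH]1` At the start Rh6 holds cyclopentadienyl and acetate. The drawing leaves it out, but at the start C1 is in contact with Rh6. We read O3 as the carbonyl oxygen of the acetate, and C1 as a pyrazole carbon next to the ring nitrogen bearing hydrogen. By the drawing, Rh6-C1 and H1-O3 form, and C1-H1 breaks. The change drawn is a metalation of an aromatic carbon by rhodium, with the proton passed to a bound carboxylate. The whole is a singly charged cation, computed without a counterion. OrbMol v2 (a neural network potential) provided energies and coordinates. Opening the carboxylate chelate comes before this step and is not in the barrier. The earlier and later steps of the cycle were not calculated.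

A blind forecast came first; it had the kind of step, the drawing and a short note on the start, and no number. The forecaster took the metal as fairly electrophilic, with its small unsubstituted ring and its cationic centre, and read the contact at C1 as a pre-organised start in which much of the cost of reaching the metal was already paid. It reasoned that H1 was relatively acidic beside the ring nitrogen bearing hydrogen, with O3 waiting nearby, so that metal and acetate would share the work and the barrier would be low. Twisting between the pyridine and pyrazole rings and strain from the neighbouring groups, it thought, kept that barrier from vanishing. It pictured a saddle early to central, with Rh6-C1 already approaching its final length and C1-H1 clearly stretched as H1 moved toward O3. For the product it weighed a strong metal-aryl bond and a favourable five-membered ring through N2 against acetic acid held by O5, a weaker donor than acetate, and it judged that the gain won by a little in the gas-phase cation.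

Now we turn to the calculation. OrbMol v2 approximates ωB97M-V/def2-TZVPD; a small network taught at this level on similar steps corrected its electronic energies. The electronic energies hold no zero-point energy, while a hydrogen moves in this step. The zero is the starting minimum, with gas-phase electronic energy. The step costs us a climb of 5.6 kcal/mol to the saddle point. The path was followed from one starting conformer. On the barrier the forecaster offered 7.0 kcal/mol, which is 1.4 kcal/mol too high. The step ends 15.1 kcal/mol below its start. For end minus start the forecast stood at -4.0 kcal/mol, 11.1 kcal/mol too high.

Next we walk through the reacting atoms. At the top of the barrier Rh6-C1 measures 2.21 Å; it is 2.59 Å in the starting form and 2.00 Å in the final form. The guess for Rh6-C1 at the transition state, 2.17 Å, was 0.04 Å too short. C1-H1 is 1.08 Å in the starting form and 1.27 Å at the top of the barrier. For C1-H1 in the transition state the guess stood at 1.33 Å, 0.06 Å too long. H1-O3 runs from 1.36 Å at the top of the barrier to 0.98 Å in the final form. The angle C1-H1-O3 is 177° at the top of the barrier. For the two holds that stay on the metal, we write down the last entries. At the top of the barrier Rh6-N2 is 2.15 Å; it is 2.11 Å in the starting form and 2.15 Å in the final form. Rh6-O5 moves from 2.02 Å in the starting form to 2.06 Å at the top of the barrier and to 2.13 Å in the final form. The angle O5-Rh6-C1 is 96° at the top of the barrier.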